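Shown `Fc1cc(F)cc(/[CH:4]=[S+:3]/[O-:7])c1.FC(F)(F)[C:2]#[CH:5]>>Fc1cc(F)cc([C@@H:4]2[S:3][O:7][C:2](C(F)(F)F)=[CH:5]2)c1`, the forecaster thought of a three-atom chain closing onto a triple bond. The step drawn here, read from left to right, is a 1,3-dipolar cycloaddition of a sulfine (a thiocarbonyl oxide) to an alkyne. Partner A is `[O-:7]/[S+:3]=[CH:4]/c1cc(F)cc(F)c1`, which bears S3, C4 and O7, and partner B is `[CH:5]#[C:2]C(F)(F)F`, which bears C2 and C5.

The drawing alone tells a good deal. The product holds a five-membered ring of C4, S3, O7, C2 and C5. C4-C5 and O7-C2 are the two new bonds. C4-S3 drops to a single bond, and the triple bond C5-C2 ends as the ring double bond. The trifluoromethyl group sits on C2, C5 carries a hydrogen, and the difluorophenyl ring sits on C4.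

What has to be settled before a single distance can be named? Which ends of the two partners meet most readily? The forecaster reasoned that C4 would be the nucleophilic end of partner A. It reasoned that the trifluoromethyl group on C2 would draw density out of the triple bond and leave C5 as the carbon best able to accept a nucleophile. The forecaster concluded that C4 would reach C5 first and that the carbon-oxygen distance should stay noticeably the longer of the two.

How far along the path should the saddle point lie? The forecaster judged that turning a triple bond into two new single bonds and a ring double bond would be strongly downhill. It concluded that the transition state should be an early one, with both forming bonds still long.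

And how high should the barrier be? The forecaster reasoned that the difluorophenyl ring would slow the step a little by stabilising partner A. It expected the trifluoromethyl group on partner B to make up for that, and it guessed a height from there.

Now to the calculation, and to the distances, which can be checked one at a time. What separates the two carbons at the saddle point? The optimised structure has C4-C5 measuring 2.24 Å at the transition state, and the forecast of 2.15 Å for C4-C5 was 0.09 Å too short, which counts as a hit. What of the carbon-oxygen contact? The same structure has O7-C2 measuring 2.10 Å. The forecast of 2.50 Å for O7-C2 was 0.40 Å too long. For scale, the finished ring has C4-C5 measuring 1.51 Å at the product end of the path and O7-C2 measuring 1.35 Å.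

A distance is only a proxy, and a sceptic wants the bonding itself. Here by bond order is meant the Wiberg bond order in the IAO basis, by charge the IAO charge, at B3LYP-D3(BJ)/def2-SVP. Does the path pass through any stopping place on the way? Along the path the bonds change in one stage. How much bonding exists at the saddle point? The bond order of C4-C5 at the transition state, 0.32, and that of O7-C2, 0.29, are about the same. And the bonds that must give way? They stand at a C4-S3 bond order of 1.31 at the transition state, a C5-C2 bond order of 2.50 and an O7-S3 bond order of 1.17. Those raw values still need a scale, which is the change each forming bond undergoes over the whole path. On that scale, C4-C5 stands at 31% of its change in bond order, and O7-C2 stands at 27% of its change in bond order. The two forming bonds have made 29% of their change in bond order on average. The blind forecast that the transition state would be early holds: this is an early transition state. Does charge pass between the partners at this point? The calculation has a net charge of 0.02 e on partner A at the transition state and a net charge of -0.02 e on partner B at the transition state.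

What remains is the cost, and a cost needs a stated baseline. In what follows, barriers are counted from the complex of the two partners; unless something else is named they are given in electronic energy with zero-point energy, in the gas phase, at ωB97M-V/def2-TZVP//B3LYP-D3(BJ)/def2-SVP. What does reshaping the two partners demand? The electronic distortion energy of partner A at B3LYP-D3(BJ)/def2-SVP in the gas phase, 9.8 kcal/mol, and that of partner B, 9.6 kcal/mol, are about the same. What do they get back from each other? Between them the calculation has an electronic interaction energy of -10.8 kcal/mol between the two distorted partners at the transition state at B3LYP-D3(BJ)/def2-SVP in the gas phase. How much does the whole step release? The two ends of the path are separated by a -50.3 kcal/mol reaction energy in electronic energy with zero-point energy between the minima at the two ends of the path at ωB97M-V/def2-TZVP//B3LYP-D3(BJ)/def2-SVP in the gas phase. Then the climb itself, which has to be read with its baseline in view. One figure for it is an 8.5 kcal/mol barrier in electronic energy above the separated molecules at B3LYP-D3(BJ)/def2-SVP in the gas phase. The figure that answers the question is a 20.2 kcal/mol barrier in electronic energy with zero-point energy above the complex of the two partners at ωB97M-V/def2-TZVP//B3LYP-D3(BJ)/def2-SVP in the gas phase. The blind forecast of 19.0 kcal/mol for the barrier in electronic energy with zero-point energy above the complex of the two partners at ωB97M-V/def2-TZVP//B3LYP-D3(BJ)/def2-SVP in the gas phase was 1.2 kcal/mol too low, which counts as a hit.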